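`C=C[C:4]#[N+:3][O-:6].C[C:5](c1ncco1)=[S:7]`

One group changes, and that is the whole difference. C5 carries an oxazol-2-yl ring in `C[C:5](=[S:7])c1ncco1` and an ethyl group in `CC[C:5](C)=[S:7]`. I check the rest. C5 has its methyl group and its double bond to S7 in both, and the other molecule is `C=CC#[N+][O-]` in both. I draw the oxazol-2-yl reaction: `C=C[C:4]#[N+:3][O-:6].C[C:5](c1ncco1)=[S:7]>>C=C[C:4]1=[N:3][O:6][C@@:5](C)(c2ncco2)[S:7]1`. Two bonds form, C4-S7 and O6-C5. S7-C5 drops to a single bond, and N3-C4 drops from a triple to a double bond. The atoms C4, N3, O6, C5 and S7 end up in a ring of five.

Now I place the change. The varied group sits directly on C5, and C5 gains a bond to O6. S7 is the neighbour of C5, and it gains a bond as well. That gives me my questions. How high is the barrier in each member? How far has each new bond come at the transition state? What charge sits on C5 and on S7?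

Barrier first. The level is ωB97M-V/def2-TZVP//B3LYP-D3(BJ)/def2-SVP in the gas phase and the energies are given in electronic energy, unless something else is named; a barrier is counted from the separated molecules. In the calculation, from the ethyl member to the oxazol-2-yl member the barrier in electronic energy above the separated molecules at ωB97M-V/def2-TZVP//B3LYP-D3(BJ)/def2-SVP in the gas phase goes up by 1.4 kcal/mol, from 3.2 kcal/mol to 4.6 kcal/mol. What do the two members show at the level used for the geometries? The barrier in electronic energy above the separated molecules at B3LYP-D3(BJ)/def2-SVP in the gas phase for the ethyl member, -0.8 kcal/mol, and that for the oxazol-2-yl member, 0.1 kcal/mol, are about the same.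

Now each transition state. I need my yardstick for bonds and charges. By bond order is meant the Wiberg bond order in the IAO basis, by charge the IAO charge, at B3LYP-D3(BJ)/def2-SVP. The transition state is early in both members.

The group stands on C5. The next bond to ask about is O6-C5. What share of its change has it made? I take that bond with the charges on C4 and O6. The two members are about the same in the share of its change in bond order that O6-C5 has made, the charge on C4 and the charge on O6, all at the transition state. I commit to that and move on. The other new bond is C4-S7. How far has it come in each member? C4-S7 has covered 25% of the way to its product bond order at the transition state of the ethyl member, and C4-S7 has covered 30% of the way to its product bond order at the transition state of the oxazol-2-yl member.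

Where does each step end? Both products hold the ring of five, with the varied group on C5. In the computed energies, the reaction energy in electronic energy between the separate, relaxed molecules of the two sides at ωB97M-V/def2-TZVP//B3LYP-D3(BJ)/def2-SVP in the gas phase for the oxazol-2-yl member, -44.9 kcal/mol, is higher than that for the ethyl member, -49.6 kcal/mol.

I go back to the two atoms of the old double bond. What charge does C5 carry at each transition state? The charge on C5 at the transition state of the ethyl member, 0.01 e, is more positive than that at the transition state of the oxazol-2-yl member, -0.06 e. Then S7: what charge does it carry? The charge on S7 at the transition state of the ethyl member, -0.12 e, is more negative than that at the transition state of the oxazol-2-yl member, -0.02 e. Does the charge on S7 go along with the barrier in this pair? In this pair the lower barrier in electronic energy above the separated molecules at ωB97M-V/def2-TZVP//B3LYP-D3(BJ)/def2-SVP in the gas phase goes with the more negative charge on S7 at the transition state.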